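In `C/[C:7](O)=[C:6](\N)[CH:8]=[O:5]>>C[C:7]1(O)[CH:8]2[O:5][C:6]21N` the bonds to be made are C7-C8 and C6-O5, and those cut back to single bonds are C7-C6 and C8-O5. This step is classed by the bonds that change in it: a carbon-carbon bond forms, a carbon-oxygen bond forms, a carbon-carbon double bond becomes a single bond and a carbon-oxygen double bond becomes a single bond; the other members are steps that start from one molecule, taken from a public data set and computed anew, that share this pattern. The class takes in which changing bonds share an atom and leaves out all else in a structure; in size the members go up to 9 non-hydrogen atoms. The reactant is an open chain of four reacting atoms, C7, C6, C8 and O5 in that order, with a double bond at each end of the chain. C7 is an enol carbon bearing a methyl group and a hydroxyl group. Its double-bond partner C6 bears an amino group and is joined by a single bond to C8. C8 is a formyl carbon bearing one hydrogen, and O5 is its oxygen. The new bond C7-C8 links the two atoms on either side of C6, and the new bond C6-O5 links the two atoms on either side of C8. The product has two three-membered rings that share C6 and C8: one of the three carbons C6, C7 and C8, the other of C6, C8 and O5. In it C7 is a saturated carbon with its methyl and hydroxyl groups, C6 a saturated carbon with its amino group and three ring bonds, C8 a saturated carbon with its hydrogen and three ring bonds, and O5 a ring oxygen bonded to C6 and C8. Electronic energies in the gas phase, barriers from the minimum at the reactant end of the path; both levels on geometries from B3LYP-D3(BJ)/def2-SVP. 80.1 kcal/mol at B3LYP/def2-SVP, 80.7 kcal/mol at B3LYP-D3(BJ)/def2-SVP: this step's barrier moves by +0.6 kcal/mol between the two. Of its class 118 steps are computed alike: for them that move has a median of -0.4 kcal/mol, and eight of ten lie between -0.9 kcal/mol and +0.4 kcal/mol: this step lies over the upper end of that span. In the median the class hardly moves, by -0.4 kcal/mol: what matters is the allowance; the barrier at B3LYP-D3(BJ)/def2-SVP of a next step computed alike is estimated by its barrier at B3LYP/def2-SVP with the class's median added, give or take 0.8 kcal/mol: it held in eight of ten or more of these steps. On this step itself the barrier at B3LYP/def2-SVP lies 0.6 kcal/mol from the one at B3LYP-D3(BJ)/def2-SVP; the median added brings it to 79.7 kcal/mol, 1.0 kcal/mol away: outside the allowance; for this one step adding the median widens the miss. This step is itself among the 118 steps counted.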